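A peracid next to a terminal alkene: the forecaster thought at once of an oxygen transfer in a single concerted step. I write the pair down before I go on: `CC(C)C[CH:4]=[CH2:9].C[C:8](=[O:10])[O:7][OH:5]>>CC(C)C[C@H:4]1[CH2:9][O:5]1.C[C:8]([OH:10])=[O:7]`. To fix names, partner A is `[CH2:9]=[CH:4]CC(C)C`, which bears C4 and C9, and partner B is `C[C:8](=[O:10])[O:7][OH:5]`, which bears H5, O5, O7, C8 and O10.

I read the drawing. O5 is the outer oxygen of the peracid and carries H5. C9-O5 forms and C4-O5 forms, and a three-membered ring with one oxygen results. O5-O7 breaks. O5-H5 breaks and H5-O10 forms, and the other product is `CC(=O)O`. C4 bears the isobutyl group. C9 is a plain methylene end.

Now the forecast, in brief. The forecaster reasoned that one alkyl group on the double bond would help the attack of the oxygen only a little. It reasoned that the peracid was an ordinary oxidant, not a specially activated one. The barrier was therefore expected in the usual range for such oxygen transfers, toward its upper side. The forecaster thought that C4 would be the more electron-rich carbon, probably mistakenly, as an alkyl group pushes the π electrons toward the methylene end; on that premise it expected C4 to lie slightly closer to O5 than C9. The forecaster argued that the easier access to the terminal carbon should keep that difference small. Both new carbon-oxygen contacts were expected to be long, since the forecaster judged the oxygen transfer to be exothermic. The transition state should then come early, with the oxygen-oxygen bond only moderately stretched.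

On to the calculation. I start with geometry. The optimised saddle point has a single imaginary frequency of 435i cm-1. I look at the methylene end, where the structure shows C9-O5 measuring 2.04 Å at the transition state. The forecast of 2.10 Å for C9-O5 was 0.06 Å too long, which counts as a hit. Then the substituted carbon, and here I find C4-O5 measuring 2.08 Å. For this contact, the forecast of 2.02 Å for C4-O5 was 0.06 Å too short, which counts as a hit. Side by side, C9-O5 at the transition state, 2.04 Å, is shorter than C4-O5, 2.08 Å.

What about the peracid itself? The oxygen-oxygen bond goes from O5-O7 measuring 1.43 Å at the reactant end of the path to O5-O7 measuring 1.85 Å at the transition state. The proton is next: H5-O10 at the transition state, 1.59 Å, is longer than O5-H5, 1.02 Å.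

How far has each bond come? I need a convention: by bond order is meant the Wiberg bond order in the IAO basis, by charge the IAO charge, at B3LYP-D3(BJ)/def2-SVP. With that in hand, O5-O7 stands at 48% of its change in bond order at the transition state. At the carbons, C9-O5 stands at 36% of its change in bond order, and C4-O5 stands at 32% of its change in bond order. For the proton, H5-O10 stands at 17% of its change in bond order, and O5-H5 stands at 13% of its change in bond order. As a sequence, along the path O5-O7 changes before O5-H5, and along the path C9-O5 changes before H5-O10. Over all five, the several forming and breaking bonds have made 29% of their change in bond order on average at the transition state. As to the place of the saddle point on the path, the blind forecast that the transition state would be early holds: the transition state is early.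

Which way does charge move? Partner A has given up 0.33 e of charge at the transition state. On the leaving oxygen the calculation has -0.16 e on O7 at the reactant end of the path and -0.35 e on O7 at the transition state.

Now I need energies, and a convention for them as well: energies are given in electronic energy at ωB97M-V/def2-TZVP//B3LYP-D3(BJ)/def2-SVP in the gas phase, unless something else is named, and a barrier is counted from the complex of the two partners. I ask what each partner pays to reach its shape at the saddle point. The electronic distortion energy of partner A at B3LYP-D3(BJ)/def2-SVP in the gas phase, 1.2 kcal/mol, is smaller than that of partner B, 28.1 kcal/mol. The bookkeeping is this: the 1.2 kcal/mol of electronic energy to distort partner A, the 28.1 kcal/mol of electronic energy to distort partner B and the electronic interaction energy of -16.2 kcal/mol between them add up to the barrier of 13.1 kcal/mol in electronic energy above the separated molecules at B3LYP-D3(BJ)/def2-SVP in the gas phase. The end of the path lies at a reaction energy of -56.9 kcal/mol in electronic energy between the minima at the two ends of the path at ωB97M-V/def2-TZVP//B3LYP-D3(BJ)/def2-SVP in the gas phase. That leaves the climb from the complex, which comes out as a 27.9 kcal/mol barrier in electronic energy above the complex of the two partners at ωB97M-V/def2-TZVP//B3LYP-D3(BJ)/def2-SVP in the gas phase. On this number, the blind forecast of 17.0 kcal/mol for the barrier in electronic energy above the complex of the two partners at ωB97M-V/def2-TZVP//B3LYP-D3(BJ)/def2-SVP in the gas phase was 10.9 kcal/mol too low.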